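I start with what is drawn. The reactant is `N[CH:7]([N:8]=[O:9])[CH:5]=O`. C7 is the crowded centre of attention: it carries an amino group, one hydrogen, the nitroso group through N8, and the formyl group through C5. N8 is doubly bonded to O9. C5 is an aldehyde carbon, with its own oxygen and hydrogen.

Now the product, `N/[CH:7]=[N+:8](\[O-:9])[CH:5]=O`. C5 sits on N8. N8 has a formal positive charge and O9 a formal negative one. C7 keeps its amino group and its hydrogen.

I write down the changes. C5-N8 forms. C7-C5 breaks. N8-O9 drops to a single bond. C7-N8 rises to a double bond. The formyl group moves from carbon to the neighbouring nitrogen. C5, C7 and N8 are the reacting atoms, and they make a ring of three atoms at the transition state.

What would one expect with the structures alone? The forecaster reasoned that the lone pair on N8 attacks the carbonyl carbon C5 while the electrons of the old bond swing in between C7 and N8. It thought that the amino group would take up the positive character growing on C7 as C5 leaves. The forecaster argued that the shift still demands distortion, that the nitroso nitrogen should be a reluctant nucleophile, and that a strong sigma bond would have to go. The forecaster concluded that the amino group and the favourable product would keep the cost from going beyond its estimate. It expected the nitrogen to reach C5 first, with the cleavage coming afterwards as the bridge tightens. The transition state should lie midway between the two ends. The motion should run in one sweep through one bridged structure, with no plateau expected.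

Now I walk the path. Two conventions before any number. On energies, barriers are counted from the minimum at the reactant end of the path; unless something else is named they are given in electronic energy, in the gas phase, at B3LYP-D3(BJ)/def2-SVP. On bonds, by bond order is meant the Wiberg bond order in the IAO basis.

I stop at a point on the reactant side and look at the two bonds to C5: 23% into the stretch of the path in which the bonds change, the electronic energy at B3LYP-D3(BJ)/def2-SVP in the gas phase stands at 11.5 kcal/mol above the minimum at the reactant end of the path; C5-N8 is 2.07 Å long (bond order 0.15), C7-C5 is 1.73 Å long (0.66).

Next I ask how high the top is. The climb comes out as a 16.3 kcal/mol barrier in electronic energy above the minimum at the reactant end of the path at B3LYP-D3(BJ)/def2-SVP in the gas phase. Beside it stands a 20.3 kcal/mol barrier in electronic energy above the minimum at the reactant end of the path at ωB97M-V/def2-TZVP//B3LYP-D3(BJ)/def2-SVP in the gas phase. On the height, the blind forecast of 30.0 kcal/mol for the barrier in electronic energy above the minimum at the reactant end of the path at B3LYP-D3(BJ)/def2-SVP in the gas phase lies 13.7 kcal/mol over the calculated value.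

Where is the top along the way? The blind forecast that the transition state would be central holds: judged by how far the bond changes have come, the transition state is central.

Now I go past the top, toward the product end, and look at the same two bonds again: 75% into the stretch of the path in which the bonds change, the electronic energy at B3LYP-D3(BJ)/def2-SVP in the gas phase stands at 4.2 kcal/mol above the minimum at the reactant end of the path; C5-N8 is 1.53 Å long (bond order 0.83), C7-C5 is 2.12 Å long (0.12).

What of the number of stages? The blind forecast that the path would run in one stage holds: the path has a single stage.

One question is left, the sequence of the two bonds to C5. Regarding that sequence, the forecast that C5-N8 would change before C7-C5 along the path stays open: the calculation does not settle it.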